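What sits at the atoms that react here? You read it off the drawing: `C[C@H:8]1[C:2](=O)[CH:4]=[C:5]1OC(F)(F)F>>C/[CH:8]=[C:5](\OC(F)(F)F)[CH:4]=[C:2]=O`. The step drawn here, read from left to right, is an electrocyclic ring opening of a cyclobutenone to a vinylketene.

Begin with C8: it carries a methyl group and a hydrogen, and it is drawn as a stereocentre. One neighbour of C8 is C2, a carbonyl carbon. The other is C5, which carries a trifluoromethoxy group through its oxygen. C4 bears one hydrogen and is joined to C5 by the double bond. The reactant is a cyclobutenone, and its ring has four carbons.

And the product? It is an open chain, a vinylketene. Which bond is gone? C2-C8 breaks. Which bonds are new? You find no new bond between atoms that were apart in the reactant; the drawing changes the bonds along the chain instead. C2-C4 rises to a double bond, so C2 carries two double bonds, one to C4 and one to oxygen. C4-C5 drops to a single bond. C5-C8 rises to a double bond. How is that double bond drawn? The methyl group on C8 and the trifluoromethoxy group on C5 stand on the same side of it.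

One set of geometries, optimised at B3LYP-D3(BJ)/def2-SVP, serves both levels; each reaction energy is taken between the reactant and the product, each at its lowest located minimum; electronic energies in the gas phase are used throughout. For this step the calculation gives a reaction energy of -2.6 kcal/mol at B3LYP-D3(BJ)/def2-SVP and of -3.9 kcal/mol at B3LYP-D3(BJ)/def2-TZVP; the shift is -1.3 kcal/mol. Over 919 counted steps of this class, the shift has its median at -1.8 kcal/mol; -2.9 kcal/mol to -0.7 kcal/mol holds eight of ten; among those counted, this step lies inside that span. Given a further step of the class, the estimate of the reaction energy at B3LYP-D3(BJ)/def2-TZVP is the value at B3LYP-D3(BJ)/def2-SVP less 1.8 kcal/mol, give or take 1.1 kcal/mol, that span's farthest reach from its median; such a margin covers the move from one level to the other and says nothing of the error left at the second. For this step the rule yields -2.6 kcal/mol less 1.8 kcal/mol, that is -4.4 kcal/mol; the value computed at B3LYP-D3(BJ)/def2-TZVP is -3.9 kcal/mol; the difference, 0.5 kcal/mol, is inside the margin.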